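`[CH2:8]=[S+:5][O-:3].FC(F)(F)[C:1]#[CH:7]`

We change one group and nothing else: the trifluoromethyl group on C1 of `C#CC(F)(F)F` is replaced by the (methoxycarbonyl)methyl group in `C#CCC(=O)OC`. The partner stays `[CH2:8]=[S+:5][O-:3]`, and we write the step for the trifluoromethyl member as `[CH2:8]=[S+:5][O-:3].FC(F)(F)[C:1]#[CH:7]>>FC(F)(F)[C:1]1=[CH:7][O:3][S:5][CH2:8]1`. Reading along the partner, C8 is double-bonded to S5, S5 carries the positive charge and O3 the negative one. Two bonds form, C8-C1 and O3-C7, and a five-membered ring closes. C8-S5 drops to a single bond, and C1-C7 drops from a triple to a double bond.

Now we look at the place of the change. The group we swapped sits directly on C1, an atom that gains a bond in this step, and C7, the neighbour of C1, gains the other one. In the trifluoromethyl member, the atom attached to C1 bears three fluorines. In the (methoxycarbonyl)methyl member, that atom is a methylene, and the ester group hangs on it.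

That leaves three questions on the board. What does the swap do to the barrier? What happens at C1 and at C7 at the transition state? Where does each step end?

We agree on terms: energies are given in electronic energy at ωB97M-V/def2-TZVP//B3LYP-D3(BJ)/def2-SVP in the gas phase and a barrier is counted from the separated molecules, unless something else is named. In the calculation, from the trifluoromethyl member to the (methoxycarbonyl)methyl member the barrier in electronic energy above the separated molecules at ωB97M-V/def2-TZVP//B3LYP-D3(BJ)/def2-SVP in the gas phase goes up by 4.2 kcal/mol, from 17.8 kcal/mol to 22.0 kcal/mol.

Next we draw each member's transition state, where the reacting atoms form a ring of five atoms. For the language of bond change, the bond orders are of Wiberg's kind, in the IAO basis, at B3LYP-D3(BJ)/def2-SVP. As for where the saddle point sits on the path, the transition state is early in both members.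

C1 carries the group we changed. The bond to ask about now is C8-C1: how long is it in each optimised structure? C8-C1 at the transition state of the (methoxycarbonyl)methyl member, 2.19 Å, is shorter than that bond at the transition state of the trifluoromethyl member, 2.24 Å.

The other new bond closes on C7, the neighbour of C1. What length does the calculation find for O3-C7? O3-C7 at the transition state of the (methoxycarbonyl)methyl member, 2.18 Å, is longer than that bond at the transition state of the trifluoromethyl member, 2.14 Å.

Then we take the two new bonds as a pair and ask how each member's share of change in bond order compares. The two members are about the same in the share of its change in bond order that C8-C1 has made and the share of its change in bond order that O3-C7 has made, all at the transition state.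

We move on to the ends of the two paths, the rings `FC(F)(F)C1=COSC1` and `COC(=O)CC1=COSC1`, and here the reaction energy in electronic energy between the separate, relaxed molecules of the two sides at ωB97M-V/def2-TZVP//B3LYP-D3(BJ)/def2-SVP in the gas phase for the (methoxycarbonyl)methyl member, -53.2 kcal/mol, is higher than that for the trifluoromethyl member, -60.1 kcal/mol.

What do the two barriers look like at the level of the geometries? The barrier in electronic energy above the separated molecules at B3LYP-D3(BJ)/def2-SVP in the gas phase for the (methoxycarbonyl)methyl member, 11.4 kcal/mol, is higher than that for the trifluoromethyl member, 7.9 kcal/mol.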